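`COC(OC)c1cccc([C:3]2=[CH:10][C:9](=[O:1])[C:6](=[O:2])[O:8]2)c1`

The bonds that have to be broken are O8-C6 and C6-C9, and the reaction as drawn is `COC(OC)c1cccc([C:3]2=[CH:10][C:9](=[O:1])[C:6](=[O:2])[O:8]2)c1>>COC(OC)c1cccc([C:3]([CH:10]=[C:9]=[O:1])=[O:8])c1.[C-:6]#[O+:2]`. As drawn, from left to right, this step is a loss of carbon monoxide from a furan-2,3-dione to an alpha-oxoketene. Both bonds belong to the five-membered ring of the reactant, which runs through C3, C10, C9, C6 and O8 and closes back on C3. O8 is the ring oxygen, joined to C3 and to C6. C6 carries the oxygen O2 by a double bond, and its ring neighbour C9 carries O1 in the same way, giving two adjacent carbonyl carbons. C10 bears one hydrogen and is doubly bonded to C3. C3 bears the aryl substituent, a benzene ring with a dimethoxymethyl group meta to C3; that group stands apart from the labelled atoms and is drawn unchanged on both sides. Every other change among the labelled atoms is a change of bond order between atoms that stay joined. Cleavage of the two ring bonds opens the ring and sets C6 and O2 free as one unit. C6-O2 rises to the triple bond of carbon monoxide, drawn with a formal negative charge on C6 and a formal positive charge on O2. In the organic product, O8-C3 rises to a double bond, which makes C3 a ketone carbon between the aryl ring and C10. C10-C3 drops to a single bond, and C9-C10 rises to a double bond. C9 now bears two double bonds, to C10 and to O1, the cumulated ketene unit, and C10 keeps its hydrogen. Counted from the reactant at its lowest located minimum: electronic energies, gas phase, geometries from B3LYP-D3(BJ)/def2-SVP throughout. -0.3 kcal/mol: by so much this step's barrier moves from B3LYP/def2-SVP, 28.9 kcal/mol, to B3LYP-D3(BJ)/def2-SVP, 28.6 kcal/mol. Eight of ten of the 219 steps of its class computed alike show a move between -1.0 kcal/mol and -0.2 kcal/mol, with a median of -0.5 kcal/mol: this step lies inside that span. Between B3LYP/def2-SVP and B3LYP-D3(BJ)/def2-SVP the class's median move is small, -0.5 kcal/mol: on a next step of this class computed alike it is the allowance that counts: 0.5 kcal/mol around the barrier at B3LYP/def2-SVP with the median added, as in eight of ten or more of these steps. For this step the sum is 28.4 kcal/mol and the barrier at B3LYP-D3(BJ)/def2-SVP 28.6 kcal/mol: 0.2 kcal/mol apart, within the allowance.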